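`COC(=O)C[C:3]#[N+:6][S-:2].c1cc([C:7]#[CH:4])co1>>COC(=O)C[c:3]1[n:6][s:2][c:7](-c2ccoc2)[cH:4]1`

`Fc1ccccc1[C:3]#[N+:6][S-:2].c1cc([C:7]#[CH:4])co1>>Fc1ccccc1-[c:3]1[n:6][s:2][c:7](-c2ccoc2)[cH:4]1`

The two reactions drawn here belong to one class: read from left to right, each is a 1,3-dipolar cycloaddition of a nitrile sulfide to an alkyne.

The alkyne is the same in the (methoxycarbonyl)methyl member and the 2-fluorophenyl member: an ethynylfuran, a furan ring with a terminal alkyne on a ring carbon that has no bond to the ring oxygen. In this alkyne C7 carries the furan ring, and C4, the terminal carbon, carries a hydrogen. The other molecule in each reaction is a nitrile sulfide, a chain of three atoms, C3, N6 and S2, drawn with a triple bond C3-N6, a formal positive charge on N6 and a formal negative charge on S2. Two bonds form in each reaction: C3-C4 joins the nitrile carbon to the terminal alkyne carbon, and S2-C7 joins the sulfur to the carbon bearing the furan ring. No bond is drawn as breaking. C3-N6 and C4-C7, triple in the reactants, stand as ring bonds in the products. The one group that differs sits on C3, directly on an atom of the new bond C3-C4. In the (methoxycarbonyl)methyl member it is a methylene carbon bearing a methyl ester; in the 2-fluorophenyl member it is a benzene ring bound to C3 through one ring carbon, with fluorine on the neighbouring ring carbon. Each product holds a five-membered isothiazole ring of one sulfur, one nitrogen and three carbons. In ring order its atoms are S2, N6, C3, C4 and C7, with the varied group on C3, the furan ring on C7 and the hydrogen on C4.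

For either member a barrier is the height above the separated molecules; both media are asked on one set of geometries, optimised in the gas phase; the numbers compared are electronic energies at B3LYP-D3(BJ)/def2-SVP; a gap is called only where it is larger than 1.0 kcal/mol.

In the gas phase the calculation gives 5.2 kcal/mol for the (methoxycarbonyl)methyl member and 7.7 kcal/mol for the 2-fluorophenyl member: the (methoxycarbonyl)methyl member has the lower one, by 2.5 kcal/mol.

In a conductor-like polarizable continuum model of acetonitrile, the (methoxycarbonyl)methyl member has a barrier of 9.1 kcal/mol and the 2-fluorophenyl member one of 9.8 kcal/mol, a gap of 0.7 kcal/mol: too close to call.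

Between the gas phase and the conductor-like model of acetonitrile the two barriers move by +3.9 kcal/mol (the (methoxycarbonyl)methyl member) and +2.1 kcal/mol (the 2-fluorophenyl member); the 2-fluorophenyl member's barrier less the (methoxycarbonyl)methyl member's makes a gap of +2.5 kcal/mol before the change and of +0.7 kcal/mol after, a move of 1.8 kcal/mol.

With 312 pairs of 247 reactions of this class counted, by size, the median move is 2.4 kcal/mol for a barrier and 0.2 kcal/mol for a gap, and eight gaps of ten move by 0.6 kcal/mol or less; the order that is called in the gas phase, in 99 pairs, stands in the conductor-like model of acetonitrile in 75, is turned round in none and is too close to call in 24; this pair is among those counted.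

When a further pair of the class is taken up, the gap in the conductor-like model of acetonitrile is estimated as the gap in the gas phase, plus or minus 0.6 kcal/mol in eight cases of ten; a barrier by itself moves by 2.4 kcal/mol in the median, at least twice as far as a gap (0.2 kcal/mol); these numbers are on the change of medium alone, not on how true the continuum model is.

For this pair the gap's move is 1.8 kcal/mol: beyond the 0.6 kcal/mol of eight in ten; the pair's order, called in the gas phase, comes too close to call in the conductor-like model of acetonitrile.

How often such an estimate holds was counted on some computed cases of the class; for further cases it may hold less often.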